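For the step `CC(=O)[N-:3][N+:5](C)=[CH2:1].C/[CH:9]=[CH:6]\C=O>>CC(=O)[N:3]1[N:5](C)[CH2:1][C@H:9](C)[C@@H:6]1C=O`, how high is the barrier, how long are the two forming bonds at the transition state, and where along the path does that transition state stand?

Looking at the structures, the forecaster reasoned that the acetyl group on N3 would pull electron density from that nitrogen. It reasoned that N3 would therefore be a weak nucleophile. It thought that the methylene carbon C1 next to the cationic N5 would carry substantial frontier-orbital weight and would pair with C9. The forecaster expected the two new bonds to form unevenly, with C1-C9 appreciably shorter than N3-C6 at the transition state. The forecaster reasoned that the methyl group on C9 would resist the shorter contact somewhat but would leave that ordering in place. It argued that pyramidalizing C6, C9 and N3 would cost energy. The forecaster reasoned that a charge-separated three-atom unit meeting an electron-poor alkene would offset part of that cost. It assumed that a barrier counted from the complex of the two molecules would carry no further entropy price for bringing them together. The forecaster concluded that the transition state should sit midway along the path and be central, with one bond partly formed and the other still open.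

The step drawn here, read from left to right, is a 1,3-dipolar cycloaddition of an azomethine imine to an alkene.

Partner A is `[CH2:1]=[N+:5](C)[N-:3]C(C)=O`, which bears C1, N3 and N5, and partner B is `C/[CH:9]=[CH:6]\C=O`, which bears C6 and C9. As drawn, N5 bears a methyl group and is joined to both C1 and N3, and N3 bears the acetyl group. C6 bears the formyl group and C9 bears a methyl group. C1-C9 and N3-C6 are the two bonds that form. The drawn product `CC(=O)N1[C@@H](C=O)[C@@H](C)CN1C` holds a five-membered ring.

The path has a single stage, and its saddle point has a single imaginary frequency of 348i cm-1. This transition state is endo, with the formyl group s-cis to the C6-C9 double bond. The optimised structure has C1-C9 at 2.06 Å at the transition state. The forecast of 2.18 Å for C1-C9 is 0.12 Å longer than the calculated value and counts as a hit. The other new bond appears as N3-C6 at 2.43 Å. The forecast of 2.48 Å for N3-C6 is 0.05 Å longer than the calculated value and counts as a hit. The finished ring carries C1-C9 at 1.56 Å at the product end of the path and N3-C6 at 1.46 Å.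

Now the height of the climb. What follows is free energy (harmonic, 1 M) at B3LYP-D3(BJ)/def2-TZVP on geometries from B3LYP-D3(BJ)/def2-SVP in the gas phase, with each barrier counted from the complex of the two partners, wherever nothing else is named. In the calculation, keeping the structures of the saddle point and of the minima on both sides as B3LYP-D3(BJ)/def2-SVP gave them, the barrier in free energy (harmonic, 1 M) above the complex of the two partners in the gas phase is 11.7 kcal/mol at B3LYP-D3(BJ)/def2-SVP, 16.8 kcal/mol at M06-2X/def2-TZVP, 9.7 kcal/mol at PBE0-D3(BJ)/def2-SVP, 11.7 kcal/mol at PBE0-D3(BJ)/def2-TZVP and 14.3 kcal/mol at B3LYP-D3(BJ)/def2-TZVP. The blind forecast of 19.0 kcal/mol for the barrier in free energy (harmonic, 1 M) above the complex of the two partners at B3LYP-D3(BJ)/def2-TZVP//B3LYP-D3(BJ)/def2-SVP in the gas phase lies 4.7 kcal/mol over the calculated value.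

Over the whole step the calculation has a reaction energy that comes to -19.1 kcal/mol in free energy (harmonic, 1 M) between the minima at the two ends of the path at B3LYP-D3(BJ)/def2-TZVP//B3LYP-D3(BJ)/def2-SVP in the gas phase. What does each molecule pay for its transition-state shape? The electronic distortion energy of partner A at B3LYP-D3(BJ)/def2-SVP in the gas phase, 14.9 kcal/mol, is larger than that of partner B, 8.8 kcal/mol. Next comes an electronic interaction energy of -21.2 kcal/mol between the two distorted partners at the transition state at B3LYP-D3(BJ)/def2-SVP in the gas phase. Which frontier pairing has the narrower gap? The gap from the HOMO of partner B to the LUMO of partner A at B3LYP-D3(BJ)/def2-SVP, 5.2 eV, is larger than the gap from the HOMO of partner A to the LUMO of partner B at B3LYP-D3(BJ)/def2-SVP, 4.2 eV.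

Charges are IAO charges and bond orders are Wiberg bond orders in the IAO basis, at B3LYP-D3(BJ)/def2-SVP. Across the two molecules, partner A has given up 0.11 e of charge at the transition state, and partner B has taken up 0.11 e of charge at the transition state. How far has each new bond come at that point? The saddle point shows C1-C9 with a bond order of 0.45 at the transition state and N3-C6 with a bond order of 0.20. On average the two forming bonds stand at 33% of their change in bond order. The blind forecast that the transition state would be central does not hold: this is an early transition state. For steps of this kind the more reliable ωB97M-V/def2-TZVP puts the reaction energy about 11 kcal/mol lower than B3LYP-D3(BJ)/def2-TZVP does, which would make it about -30 kcal/mol in free energy for this step.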